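`[cH:11]1[cH:1][n:9][n:4][cH:8][n:3]1.CN(C)[CH:7]=[CH2:2]`

Bonds to make: C1-C2 and C8-C7, in `[cH:11]1[cH:1][n:9][n:4][cH:8][n:3]1.CN(C)[CH:7]=[CH2:2]>>CN(C)[C@@H:7]1[C@@H:8]2[N:4]=[N:9][C@@H:1]([CH:11]=[N:3]2)[CH2:2]1`. The step drawn here, read from left to right, is a Diels-Alder reaction of an azine with an alkene. Bonds to break outright: none, as drawn. Everything else is a change of order. C2-C7 drops to a single bond. N9-N4 rises to a double bond, and so does C11-N3. The ring bonds C1-N9, N4-C8, C11-C1 and C8-N3 each drop to a single bond.

Reading the labels, for later me. The azine `[cH:11]1[cH:1][n:9][n:4][cH:8][n:3]1` is a six-membered ring with three nitrogens, and going round it the atoms run C11, C1, N9, N4, C8, N3. C1 and C8 stand opposite each other: two atoms lie between them on either way round. The alkene `[CH2:2]=[CH:7]N(C)C` has the dimethylamino group on C7, and C2 is the methylene end. So C2 goes to C1 and C7 goes to C8, and the dimethylamino group stays on the carbon that becomes bonded to C8. In the drawn product `CN(C)[C@H:7]1[CH2:2][C@@H:1]2[CH:11]=[N:3][C@H:8]1[N:4]=[N:9]2`, C1 and C8 are bridgeheads joined by three links of two atoms each: N9-N4, C11-N3 and C2-C7.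

What stays open cannot be read off the drawing. How high is the climb? Where on the path does the transition state lie? Do C1-C2 and C8-C7 change together, or one after the other? And where does the far end of the path stand against the start?

Two notes on conventions go here, for when I come back to this. Barriers are counted from the complex of the two partners; unless something else is named they are given in electronic energy, in the gas phase, at B3LYP-D3(BJ)/def2-SVP. The charges are IAO charges and the bond orders are of Wiberg's kind, in the IAO basis.

Now along the path. The things to watch are the two pairs of atoms that have to meet, C1 with C2 and C8 with C7. 2% into the stretch of the path in which the bonds change, the electronic energy at B3LYP-D3(BJ)/def2-SVP in the gas phase stands at 7.7 kcal/mol above the complex of the two partners; C1-C2 is 2.53 Å long (bond order 0.08), C8-C7 is 2.90 Å long (0.03).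

Next thing to look at is the top of the climb. The transition state lies at 41% of the stretch of the path in which the bonds change. Judged by how far the bond changes have come, the transition state is central. The climb to that transition state comes out as a 20.4 kcal/mol barrier in electronic energy above the complex of the two partners at B3LYP-D3(BJ)/def2-SVP in the gas phase. Right beside it stands a 24.5 kcal/mol barrier in electronic energy above the complex of the two partners at ωB97M-V/def2-TZVP//B3LYP-D3(BJ)/def2-SVP in the gas phase.

Which of the two new bonds has come further at that top? At the transition state, C8-C7 is less advanced than C1-C2. And over the whole stretch, is there one stage or are there two? Along the path the bonds change in one stage. That leaves the question of sequence, which needs both new bonds traced through the path. Along the path C8-C7 lags behind C1-C2. Each bond has its own midpoint to note down: C1-C2 is half changed at 35% of the stretch of the path in which the bonds change, and C8-C7 is half changed at 73% of that stretch.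

Next stop, the same two pairs of atoms once more, with the ring carbons C1 and C8 as the places to watch. 96% into the stretch of the path in which the bonds change, the electronic energy at B3LYP-D3(BJ)/def2-SVP in the gas phase stands at 8.1 kcal/mol above the complex of the two partners; C1-C2 is 1.58 Å long (bond order 0.93), C8-C7 is 1.77 Å long (0.77). At 96% of that stretch the path is not yet at its end: the energy there lies 9.1 kcal/mol above the minimum at the product end of the path. The step has a reaction energy of -1.0 kcal/mol in electronic energy between the minima at the two ends of the path at B3LYP-D3(BJ)/def2-SVP in the gas phase. With the geometries unchanged, a better level, ωB97M-V/def2-TZVP, gives this step a reaction energy of -7.4 kcal/mol.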